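`COC[C@H:1](C)[OH:4].C/[CH:8]=[N:5]/C`

C1 of the alcohol `COC[C@H:1](C)[OH:4]` carries a methyl group, a methoxymethyl group, the hydroxyl oxygen O4 and the hydrogen H1, and O4 bears the hydroxyl hydrogen H4. In the imine `C/[CH:8]=[N:5]/C`, C8 bears a methyl group and N5 bears a methyl group, with a double bond between these two atoms. The reaction as drawn is `COC[C@H:1](C)[OH:4].C/[CH:8]=[N:5]/C>>COC[C:1](C)=[O:4].C[CH2:8][NH:5]C`. The step drawn here, read from left to right, is an uncatalysed transfer of two hydrogens from an alcohol to an imine. Two bonds form, H1-C8 and H4-N5, and two break, H1-C1 and O4-H4. In the drawing, C1-O4 rises to a double bond and C8-N5 drops to a single bond, so the alcohol becomes a ketone and the imine an amine.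

The forecaster pictured both hydrogens moving in one cyclic arrangement, with no charged intermediate needed. The forecaster reasoned that H1 would travel as a hydride and H4 as a proton. It thought the methoxymethyl group would slightly discourage the departure of hydride, and it thought the methyl group on C1 would help the developing carbonyl. The forecaster judged the nitrogen reasonably basic, but it judged the imine carbon not especially electrophilic without an acid. The forecaster concluded that no group would offer strong activation, and it expected a barrier typical of metal-free hydrogen transfers between neutral partners. The forecaster reasoned that converting the carbon-nitrogen double bond would release more energy than unmaking the alcohol would cost. It expected a downhill exchange, and it thought the methoxymethyl group would trim the gain.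

For the height of the saddle point, what follows is electronic energy at ωB97M-V/def2-TZVP on geometries from B3LYP-D3(BJ)/def2-SVP in the gas phase wherever nothing else is named, with each barrier counted from the separated molecules. The calculation finds a barrier of 30.7 kcal/mol in electronic energy above the separated molecules at ωB97M-V/def2-TZVP//B3LYP-D3(BJ)/def2-SVP in the gas phase. The blind forecast of 38.0 kcal/mol for the barrier in electronic energy above the separated molecules at ωB97M-V/def2-TZVP//B3LYP-D3(BJ)/def2-SVP in the gas phase lies 7.3 kcal/mol over the calculated value.

The other kinds of energy start from this bare electronic value. Zero-point energy comes first, with a barrier of 28.7 kcal/mol in electronic energy with zero-point energy above the separated molecules at ωB97M-V/def2-TZVP//B3LYP-D3(BJ)/def2-SVP in the gas phase. Enthalpy is next, with a barrier of 28.2 kcal/mol in enthalpy above the separated molecules at ωB97M-V/def2-TZVP//B3LYP-D3(BJ)/def2-SVP in the gas phase. The quantity that enters a rate is the difference between the saddle point and the reactants in their standard state. The free-energy scale opens with a barrier of 40.8 kcal/mol in free energy (harmonic, 1 atm) above the separated molecules at ωB97M-V/def2-TZVP//B3LYP-D3(BJ)/def2-SVP in the gas phase. The treatment of the low modes brings a barrier of 41.5 kcal/mol in free energy (low modes after Grimme, 1 atm) above the separated molecules at ωB97M-V/def2-TZVP//B3LYP-D3(BJ)/def2-SVP in the gas phase. The standard state enters with a barrier of 38.9 kcal/mol in free energy (harmonic, 1 M) above the separated molecules at ωB97M-V/def2-TZVP//B3LYP-D3(BJ)/def2-SVP in the gas phase and a barrier of 39.6 kcal/mol in free energy (low modes after Grimme, 1 M) above the separated molecules at ωB97M-V/def2-TZVP//B3LYP-D3(BJ)/def2-SVP in the gas phase.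

The geometries stay fixed for the next comparison. Side by side, with the saddle point and the minima on both sides kept as optimised at B3LYP-D3(BJ)/def2-SVP, the barrier in electronic energy above the separated molecules in the gas phase comes to 20.3 kcal/mol at B3LYP-D3(BJ)/def2-SVP, 29.5 kcal/mol at B3LYP/6-31G(d), 22.4 kcal/mol at B3LYP-D3(BJ)/6-31G(d), 30.4 kcal/mol at M06-2X/6-311+G(d,p) and 30.7 kcal/mol at ωB97M-V/def2-TZVP. Against the geometry's own level, in electronic energy in the gas phase, the change from B3LYP-D3(BJ)/def2-SVP to B3LYP/6-31G(d)//B3LYP-D3(BJ)/def2-SVP raises the barrier, counted from the separated molecules, by 9.2 kcal/mol. Likewise, in electronic energy in the gas phase, the change from B3LYP-D3(BJ)/def2-SVP to B3LYP-D3(BJ)/6-31G(d)//B3LYP-D3(BJ)/def2-SVP raises the barrier, counted from the separated molecules, by 2.1 kcal/mol. The third comparison runs the same way: in electronic energy in the gas phase, the change from B3LYP-D3(BJ)/def2-SVP to M06-2X/6-311+G(d,p)//B3LYP-D3(BJ)/def2-SVP raises the barrier, counted from the separated molecules, by 10.1 kcal/mol.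

Where the step leads is the last question. The path ends with a reaction energy in electronic energy between the minima at the two ends of the path at ωB97M-V/def2-TZVP//B3LYP-D3(BJ)/def2-SVP in the gas phase that comes to -1.9 kcal/mol. The same path also has a reaction energy in electronic energy between the minima at the two ends of the path at B3LYP-D3(BJ)/def2-SVP in the gas phase that comes to -1.2 kcal/mol. The two sides have a reaction energy in electronic energy between the separate, relaxed molecules of the two sides at ωB97M-V/def2-TZVP//B3LYP-D3(BJ)/def2-SVP in the gas phase that comes to -3.7 kcal/mol. The blind forecast of -5.0 kcal/mol for the reaction energy in electronic energy between the separate, relaxed molecules of the two sides at ωB97M-V/def2-TZVP//B3LYP-D3(BJ)/def2-SVP in the gas phase lies 1.3 kcal/mol under the calculated value and counts as a hit.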